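Take `CCC(=O)/[C:4]([CH3:3])=[CH:8]/[C:7](C)=[O:5]>>CCC(=O)[C:4](=[CH2:3])/[CH:8]=[C:7](/C)[OH:5]`: which bonds have to be made and broken? H3-O5 has to be made, and H3-C3 has to be broken.

The step drawn here, read from left to right, is a [1,5] sigmatropic shift of hydrogen from a methyl group, cis to the carbonyl group, to the oxygen of an enone or enal, giving a dienol.

What are you looking at on the left? The reactant is a diketone whose two carbonyl carbons are linked through the double bond C4-C8. C4 bears two groups beside C8: the methyl carbon C3 and a propanoyl group. C3 carries three hydrogens, and H3 is one of them. C8 bears one hydrogen and is joined to C7. C7 is the carbonyl carbon of an acetyl group, with O5 as its oxygen. Where does H3 end up? It ends up on O5, at the other end of the chain C3, C4, C8, C7, O5. What happens along that chain? C3-C4 rises to a double bond, C4-C8 drops to a single bond, C8-C7 rises to a double bond, and C7-O5 drops to a single bond. What is new in the product? C3 is now a methylene end with two hydrogens, and O5 is the oxygen of a hydroxyl group on C7.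

In the steps of this class one molecule passes through the saddle point; either barrier is a height above the reactant at its lowest located minimum; energies, harmonic frequencies and geometries are from B3LYP-D3(BJ)/def2-SVP, the gas ideal, 1 atm, 298.15 K. A free energy of activation holds more than the electronic barrier: the changes in zero-point energy and thermal enthalpy, and the entropy change times minus the temperature. In electronic energy the barrier is 28.0 kcal/mol, in free energy 26.4 kcal/mol: this step's correction comes to -1.6 kcal/mol. -1.6 kcal/mol is the median correction over 225 of the class's steps, and -2.0 kcal/mol to -1.2 kcal/mol holds four in five of them; the step told here lies inside that range. For a further step of the class: its electronic barrier less 1.6 kcal/mol, margin 0.4 kcal/mol: enough in at least four of five counted steps. Here: 28.0 kcal/mol less 1.6 kcal/mol leaves 26.4 kcal/mol, against 26.4 kcal/mol computed: 0.0 kcal/mol apart, inside the margin.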